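`C[Si](C)(C)[C:1]1=[CH:8][S:3][C@H:5]1C`

Look at two structures with one difference, class: the group on C1 is trimethylsilyl in one member and 4-methoxyphenyl in the other, and everything else is alike. You have the trimethylsilyl reaction as `C[Si](C)(C)[C:1]1=[CH:8][S:3][C@H:5]1C>>C[Si](C)(C)/[C:1](=[CH:5]\C)[CH:8]=[S:3]`, and the 4-methoxyphenyl reaction as `COc1ccc([C:1]2=[CH:8][S:3][C@@H:5]2C)cc1>>COc1ccc(/[C:1]([CH:8]=[S:3])=[CH:5]\C)cc1`. Read the two side by side.

Each reactant holds a four-membered ring. What has to happen to it? S3-C5 breaks and the ring opens. C1-C5 rises to a double bond, S3-C8 rises to a double bond, and C8-C1 drops to a single bond. Now see where that leaves the atoms: S3 ends at the tip of an open chain, bonded to C8 alone, and C5 keeps its methyl group and is doubly bonded to C1.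

Where does the varied group sit? On C1. That atom is neither end of the breaking bond. It stands next to C5, which is one end, and it shares in both C1-C5 and C8-C1.

Three questions are open, then. What does the change do to the barrier? What does it do to S3-C5 at the transition state? And where does each step end?

Take the barrier. The level is ωB97M-V/def2-TZVP//B3LYP-D3(BJ)/def2-SVP in the gas phase, the energies are given in electronic energy and a barrier is counted from the reactant at its lowest located minimum, unless something else is named. In the calculation, going from the 4-methoxyphenyl member to the trimethylsilyl member lowers the barrier in electronic energy above the reactant at its lowest located minimum at ωB97M-V/def2-TZVP//B3LYP-D3(BJ)/def2-SVP in the gas phase by 1.3 kcal/mol, from 27.7 kcal/mol to 26.4 kcal/mol.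

Turn now to the transition state of each member, and judge for yourself what you see there. By bond order is meant the Wiberg bond order in the IAO basis, at B3LYP-D3(BJ)/def2-SVP. The bond to ask about is the one that breaks, the bond beside the varied group: how far has S3-C5 come in each member? Comparing the two computed saddle points, the share of its change in bond order that S3-C5 has made at the transition state of the 4-methoxyphenyl member, 49%, and that at the transition state of the trimethylsilyl member, 51%, are about the same. And where does each transition state stand on its path? The transition state is central in both members.

Now follow each path to its end, the open chain with the group still on C1. For the two optimised products, the reaction energy in electronic energy between the reactant and the product, each at its lowest located minimum at ωB97M-V/def2-TZVP//B3LYP-D3(BJ)/def2-SVP in the gas phase for the 4-methoxyphenyl member, -0.1 kcal/mol, is lower than that for the trimethylsilyl member, 2.8 kcal/mol.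

Does the effect on the barrier hang on the level? You can judge that for yourself from one further pair of barriers, set beside the pair you already have. From the geometry optimisations, the barrier in electronic energy above the reactant at its lowest located minimum at B3LYP-D3(BJ)/def2-SVP in the gas phase for the 4-methoxyphenyl member, 22.3 kcal/mol, is higher than that for the trimethylsilyl member, 20.6 kcal/mol.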